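What changes in this step between a boron compound and formaldehyde, and what do its two sides come to?

The ring of atoms in which the bonds change is the place to begin, and the reaction as drawn holds it: `CO[B:9](OC)[CH2:4][C:8]#[C:5]C.[CH2:7]=[O:3]>>CO[B:9](OC)[O:3][CH2:7][C:5](C)=[C:8]=[CH2:4]`. The step drawn here, read from left to right, is a propargylboration of an aldehyde, in which the far end of the triple bond takes the carbonyl carbon over a ring of six. Its six atoms, in order round the ring, are B9, C4, C8, C5, C7 and O3. On the left stand two molecules. One is `C[C:5]#[C:8][CH2:4][B:9](OC)OC`, a boronic ester: B9 carries two methoxy groups and the methylene carbon C4, and C4 is attached to the alkyne carbon C8, whose triple-bond partner C5 bears a methyl group. The other is formaldehyde, `[CH2:7]=[O:3]`, with C7 as its carbonyl carbon, carrying two hydrogens, and O3 as its oxygen. On the right stands one molecule, `[CH2:4]=[C:8]=[C:5](C)[CH2:7][O:3][B:9](OC)OC`, a borate ester that is also an allene. Two bonds form: C5-C7 joins the carbonyl carbon to the alkyne, and B9-O3 joins boron to the carbonyl oxygen. One bond breaks: C4-B9 is lost, and C4 is a terminal methylene of the allene on the right. C8-C4 rises to a double bond, O3-C7 drops to a single bond, and C5-C8, drawn triple on the left, is drawn double on the right. On the right, B9 bears three oxygens and no carbon.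

Energies, geometries and harmonic frequencies alike come from B3LYP-D3(BJ)/def2-SVP, gas phase; the two reaction energies told here are taken between the separate, relaxed molecules of the two sides, as the product side's energy less the reactant side's; in this class two molecules become one; 298.15 K, every species an ideal gas at 1 atm. The electronic reaction energy of this step, -50.3 kcal/mol, becomes -34.4 kcal/mol in free energy: the correction amounts to +15.9 kcal/mol. The entropy term alone comes to +13.0 kcal/mol: the product is one molecule where two moved and turned freely, and that motion is now vibration; the remaining +2.9 kcal/mol of the correction comes from zero-point energy and thermal enthalpy. Over all 22,021 computed steps in which two molecules become one, whatever their class, none larger than 28 non-hydrogen atoms, the correction has a median of +18.1 kcal/mol, and four in five lie between +16.1 kcal/mol and +19.7 kcal/mol; for a similar step of a class not counted here: add 18.1 kcal/mol to its electronic reaction energy; margin 2.0 kcal/mol. The margin is too narrow for some kinds of joining, though, whose correction is only about 15 kcal/mol. Counting this class alone, 34 steps give a median correction of +15.9 kcal/mol, four in five between +14.8 kcal/mol and +16.7 kcal/mol; the step told here stands inside that range. Knowing the class sharpens the estimate: add 15.9 kcal/mol to the electronic reaction energy of a further step to reach the one in free energy, margin 1.1 kcal/mol, as far as that range reaches from the median; the margins told here describe the correction's spread, not the reaction energy's accuracy. Worked on this step, the rule by the count of molecules gives -32.2 kcal/mol; computed: -34.4 kcal/mol; 2.2 kcal/mol apart, outside the count's margin of 2.0 kcal/mol. The class's rule on this step: -50.3 kcal/mol plus 15.9 kcal/mol gives -34.4 kcal/mol, which is the computed value to the tenth; the nearer estimate is the class's.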